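What can be read off the drawing before anything is assumed? In `c1c(cc([C@H]2SC[C@@H](C(C)(C)C)CS2)[c:2]([O-:1])c1Br)[N+]([O-])=O` the charged oxygen O1 sits on ring carbon C2. The two ring carbons next to C2 carry a bromine and a six-membered ring with two sulfur atoms, and a nitro group stands para to C2. In `[Br:3][CH2:7]C=C` the methylene carbon C7 carries Br3 and a vinyl group. The whole reaction is `CC([C@H]1CS[C@@H](c2[c:2](c(cc(c2)[N+](=O)[O-])Br)[O-:1])SC1)(C)C.C=C[CH2:7][Br:3]>>c1(Br)cc(cc([C@H]2SC[C@H](CS2)C(C)(C)C)[c:2]1[O:1][CH2:7]C=C)[N+](=O)[O-].[Br-:3]`. The drawing shows a displacement of halide from an alkyl halide by an aryloxide. Two bonds change as drawn: O1-C7 forms and C7-Br3 breaks.

What might one make of this pair before any calculation? The forecaster reasoned that the nitro group and the bromine spread the charge of O1, so that O1 would be a poor nucleophile. It judged that C7 would be a very good electrophile. The forecaster expected the vinyl group to stabilize the transition state. It reasoned that the saddle point should lie only slightly above the separated reactants in electronic energy. It expected lost translational and rotational entropy to add a cost in free energy. The forecaster pictured a fairly central transition state with a slight lean toward the product.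

Those are claims, so each needs a test. What are the two distances at the saddle point? The reactant has a C7-Br3 distance of 1.98 Å at the reactant end of the path. The computed saddle point has O1-C7 at 1.91 Å and C7-Br3 at 2.66 Å at the saddle point. On the forming bond, the guess of 2.00 Å for O1-C7 lay 0.09 Å too long. The forecast of 2.35 Å for C7-Br3 lay 0.31 Å too short. How are the three reacting atoms arranged there? The calculation returns an angle O1-C7-Br3 of 165° in the transition structure.

Lengths alone leave open how far each bond has changed. GFN2-xTB gave the Wiberg bond orders and the charges. The saddle point carries a bond order of 0.39 for O1-C7 at the transition state beside a bond order of 0.34 for C7-Br3. The link between the ring and the attacking oxygen also needs checking, and here the computation finds a bond order of 1.32 for C2-O1. Which partner gives up electrons? The substrate has given up charge at the transition state, and the allyl bromide has taken up charge at the saddle point.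

That leaves the energy, and the question of how high the climb is. The source of coordinates and energies is a neural network potential named OrbMol v2. Counting starts at the separated molecules, in gas-phase free energy (low modes treated after Grimme, 1 atm and 298 K), save where noted. The step faces a barrier of 22.3 kcal/mol. The blind forecast of 14.0 kcal/mol for the barrier ended up 8.3 kcal/mol too low. One question remains: where do the products lie? The answer is a reaction energy that comes to 15.7 kcal/mol between the separated, relaxed molecules of the two sides. The path started from a single starting conformer. The potential aims to copy ωB97M-V/def2-TZVPD. In a polar solvent, which stabilises the halide ion, such an alkylation as a rule runs downhill; the uphill reaction energy holds for the gas phase.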